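In `C[C@@H:3]1[C:4](=O)[CH:6]=[C:7]1c1cccnc1>>C/[CH:3]=[C:7](/c1cccnc1)[CH:6]=[C:4]=O`, a methyl group and one hydrogen sit on C3, which is a stereocentre as drawn; a pyridine ring sits on C7, bound through the ring carbon one atom removed from its nitrogen; one hydrogen sits on C6; and C4 carries the carbonyl oxygen. The reactant is a ketone whose carbonyl carbon belongs to a four-membered all-carbon ring, and that ring holds one carbon-carbon double bond. Its atoms run in the order C3, C4, C6, C7, with the double bond between C6 and C7 and a single bond closing the ring from C7 back to C3. In the reaction, C4-C3 breaks and the ring opens. C7-C3 rises to a double bond, C4-C6 rises to a double bond, and C6-C7 drops to a single bond. The product is an open-chain ketene: C4 now has double bonds to its oxygen and to C6, and C3 is no longer a stereocentre, its new double bond to C7 being drawn with the methyl group trans to the pyridine ring.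

40 reactions that we have computed ourselves make up a card (a summary in numbers, counted over reactions of one class) of this reaction's class: each is, as drawn, an electrocyclic ring opening of a cyclobutenone to a vinylketene; all of them start from a 4-methylcyclobutenone with a group at position 3; the card takes, of each reaction, the path that forms the new stereogenic double bond in the (E) form. At ωB97M-V/def2-TZVP//B3LYP-D3(BJ)/def2-SVP in the gas phase, all energies are electronic; a barrier counts from the minimum at the reactant end of the path. Eight of ten barriers of the card lie between 28.8 kcal/mol and 32.1 kcal/mol; the median is 31.4 kcal/mol. The card checks itself: one member is left out and estimated by the median of the rest, and so each in turn; the mean miss is 1.0 kcal/mol, and for 78% of the members the estimate comes within two kcal/mol. The other members' median gives this reaction 31.4 kcal/mol. Computed for this reaction itself, the barrier is 31.3 kcal/mol. The range of eight in ten of the card's barriers has this one inside it. The estimate is 0.1 kcal/mol too high; this miss is smaller than the card's mean error, 1.0 kcal/mol. At the saddle point, C4-C3: between 2.09 Å and 2.14 Å in eight of ten of the card's reactions, 2.11 Å by the card's estimate, 2.11 Å in the calculation.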